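Does the name endo or exo change anything in the reaction of `C=CC=C` with `C=C(C)C(C)=O`? Let us find out, and I want you to start from the drawings.

Take `[CH2:7]=[CH:6][CH:1]=[CH2:9]`. You have a chain of four carbons, C7, C6, C1 and C9, with double bonds at C7-C6 and C1-C9 and a single bond at C6-C1 in the middle. Now take `CC(=O)[C:3](C)=[CH2:8]`. Its carbon-carbon double bond is C8-C3. C8 is a methylene end, and C3 carries a methyl group and an acetyl group. Which atoms can meet? The two ends of the chain, C7 and C9, and the two ends of that double bond, C8 and C3. Write out the labelled reaction and you see the pairing: `[CH2:7]=[CH:6][CH:1]=[CH2:9].CC(=O)[C:3](C)=[CH2:8]>>CC(=O)[C@:3]1(C)[CH2:9][CH:1]=[CH:6][CH2:7][CH2:8]1`.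

What changes? C7-C8 forms and C9-C3 forms: two new bonds. C6-C1 rises to a double bond. C7-C6 drops to a single bond, C1-C9 drops to a single bond, and C8-C3 drops to a single bond. What you get is `CC(=O)[C@:3]1(C)[CH2:9][CH:1]=[CH:6][CH2:7][CH2:8]1`, a six-membered ring with its one carbon-carbon double bond at C1-C6 and with the methyl and acetyl groups on C3.

Where, then, is the fork? It lies in the geometry of approach alone: which of the two groups on C3 sits under the diene. Both paths make these two bonds and both lead to that product. At both transition states the reacting atoms form a ring of six atoms, with the diene s-cis. One path is exo, the other endo.

That leaves three things open. How high is the barrier on each path? Do the two paths end apart in energy? And what, inside the two transition states, tells them apart?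

Energies need a convention, and here it is: barriers are counted from the separated molecules; unless something else is named they are given in electronic energy, in the gas phase, at ωB97M-V/def2-TZVP//B3LYP-D3(BJ)/def2-SVP. How high is the exo barrier, and how high the endo one? In the calculation, the barrier in electronic energy above the separated molecules at ωB97M-V/def2-TZVP//B3LYP-D3(BJ)/def2-SVP in the gas phase on the exo path, 19.5 kcal/mol, and that on the endo path, 19.2 kcal/mol, are about the same. Expressed as a gap, the barrier in electronic energy above the separated molecules at ωB97M-V/def2-TZVP//B3LYP-D3(BJ)/def2-SVP in the gas phase of the endo path and that of the exo path lie 0.3 kcal/mol apart, which counts as about the same. Can you name one of the two from this? The endo path and the exo path lie too close to name a winner.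

Now the other end of each path, the ring product. The exo path comes to a reaction energy of -44.3 kcal/mol in electronic energy between the separate, relaxed molecules of the two sides at ωB97M-V/def2-TZVP//B3LYP-D3(BJ)/def2-SVP in the gas phase on the exo path. The endo path comes to a reaction energy of -44.3 kcal/mol in electronic energy between the separate, relaxed molecules of the two sides at ωB97M-V/def2-TZVP//B3LYP-D3(BJ)/def2-SVP in the gas phase on the endo path. Side by side, the reaction energy in electronic energy between the separate, relaxed molecules of the two sides at ωB97M-V/def2-TZVP//B3LYP-D3(BJ)/def2-SVP in the gas phase on the exo path, -44.3 kcal/mol, and that on the endo path, -44.3 kcal/mol, are about the same.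

Next you go inside the transition states. Two bonds are forming there, and four carbons, C7, C9, C8 and C3, carry them. For this you need one more convention: by bond order is meant the Wiberg bond order in the IAO basis, by charge the IAO charge, at B3LYP-D3(BJ)/def2-SVP. How do exo and endo stand side by side on the new bonds and on those four carbons? The two paths are about the same in the share of its change in bond order that C7-C8 has made, the share of its change in bond order that C9-C3 has made, the charge on C7, the charge on C9, the charge on C8 and the charge on C3, all at the transition state.

Now look within each path. You can read one contrast off the drawings: C7-C8 joins two methylene ends, while C9-C3 joins a methylene end to C3, the carbon with the methyl and acetyl groups. Which of the two new bonds has come further? At the exo transition state, C7-C8 is further along than C9-C3. And on the other path? C7-C8 is further along than C9-C3 at the endo transition state.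

How far has each path got at its saddle point as a whole? The transition state is early in both paths.

One last view: the barriers at the level of the geometries themselves. The exo path has a 12.6 kcal/mol barrier in electronic energy above the separated molecules at B3LYP-D3(BJ)/def2-SVP in the gas phase on the exo path. The endo path has a 12.1 kcal/mol barrier in electronic energy above the separated molecules at B3LYP-D3(BJ)/def2-SVP in the gas phase on the endo path. Set them beside the ones you have already seen. The barrier in electronic energy above the separated molecules at B3LYP-D3(BJ)/def2-SVP in the gas phase on the exo path, 12.6 kcal/mol, and that on the endo path, 12.1 kcal/mol, are about the same.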